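`Br[C:4]([CH:9]=[CH2:5])=[CH2:1].C/[N:8]=[CH:7]/c1cccc([N+](=O)[O-])c1`

The ring in which the bonds change has six atoms at the saddle point, C1, C4, C9, C5, N8 and C7, and it belongs to this step: `Br[C:4]([CH:9]=[CH2:5])=[CH2:1].C/[N:8]=[CH:7]/c1cccc([N+](=O)[O-])c1>>C[N:8]1[CH2:5][CH:9]=[C:4](Br)[CH2:1][C@@H:7]1c1cccc([N+](=O)[O-])c1`. The transition state is endo.

Start with the left side. C1 and C5 are the two methylene ends of the diene, and a bromine stands on C4. The partner carries a carbon-nitrogen double bond between C7 and N8, with a methyl group on N8 and a benzene ring bearing a nitro group on C7. On the right side the product is a six-membered ring with one nitrogen in it, and the bromine stays on C4. Joining the ends takes two new bonds: C1-C7 forms, and C5-N8 forms. Inside the old diene, C4-C9 rises to a double bond, C1-C4 drops to a single bond and C9-C5 drops to a single bond. C7-N8 drops to a single bond as well.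

The step drawn here, read from left to right, is a hetero-Diels-Alder reaction of a diene with a heterodienophile.

Before I plan anything around this step, I want two numbers. How high is the barrier, and what is the energy of the whole reaction? And how far do those numbers differ from one level to another? The saddle point and the minima on both sides were optimised at B3LYP-D3(BJ)/def2-SVP, and each of the other levels is a single point on those structures.

Unless something else is named, an energy here is an electronic energy at B3LYP-D3(BJ)/def2-SVP in the gas phase and a barrier is counted from the separated molecules.

On those structures the calculation gives a 14.1 kcal/mol barrier in electronic energy above the separated molecules at B3LYP-D3(BJ)/def2-SVP in the gas phase. For the whole step it has a -32.1 kcal/mol reaction energy in electronic energy between the separate, relaxed molecules of the two sides at B3LYP-D3(BJ)/def2-SVP in the gas phase.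

What happens on this one saddle point with the dispersion term left out? That level has a 28.7 kcal/mol barrier in electronic energy above the separated molecules at B3LYP/def2-SVP//B3LYP-D3(BJ)/def2-SVP in the gas phase. For the whole step, the same level has a -22.6 kcal/mol reaction energy in electronic energy between the separate, relaxed molecules of the two sides at B3LYP/def2-SVP//B3LYP-D3(BJ)/def2-SVP in the gas phase. At B3LYP-D3(BJ)/def2-SVP, in electronic energy, the D3(BJ) dispersion term lowers the barrier, counted from the separated molecules, by 14.6 kcal/mol.

What about a second functional on the same basis set? Here the computed climb is a 12.4 kcal/mol barrier in electronic energy above the separated molecules at PBE0-D3(BJ)/def2-SVP//B3LYP-D3(BJ)/def2-SVP in the gas phase. The step itself comes out with a -41.9 kcal/mol reaction energy in electronic energy between the separate, relaxed molecules of the two sides at PBE0-D3(BJ)/def2-SVP//B3LYP-D3(BJ)/def2-SVP in the gas phase. In electronic energy in the gas phase, the change from B3LYP-D3(BJ)/def2-SVP to PBE0-D3(BJ)/def2-SVP//B3LYP-D3(BJ)/def2-SVP lowers the barrier, counted from the separated molecules, by 1.7 kcal/mol.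

And with that functional on a second basis set? This calculation has a 16.0 kcal/mol barrier in electronic energy above the separated molecules at PBE0-D3(BJ)/def2-TZVP//B3LYP-D3(BJ)/def2-SVP in the gas phase, and the step comes out with a -36.2 kcal/mol reaction energy in electronic energy between the separate, relaxed molecules of the two sides at PBE0-D3(BJ)/def2-TZVP//B3LYP-D3(BJ)/def2-SVP in the gas phase. In electronic energy in the gas phase, the change from B3LYP-D3(BJ)/def2-SVP to PBE0-D3(BJ)/def2-TZVP//B3LYP-D3(BJ)/def2-SVP raises the barrier, counted from the separated molecules, by 1.9 kcal/mol.

One level remains, a third functional on the first basis set. It gives an 18.3 kcal/mol barrier in electronic energy above the separated molecules at ωB97X-D/def2-SVP//B3LYP-D3(BJ)/def2-SVP in the gas phase. For the whole step it gives a -40.1 kcal/mol reaction energy in electronic energy between the separate, relaxed molecules of the two sides at ωB97X-D/def2-SVP//B3LYP-D3(BJ)/def2-SVP in the gas phase. In electronic energy in the gas phase, the change from B3LYP-D3(BJ)/def2-SVP to ωB97X-D/def2-SVP//B3LYP-D3(BJ)/def2-SVP raises the barrier, counted from the separated molecules, by 4.2 kcal/mol.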